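As drawn, the step `CC(C)(C)[C:6]#[N+:1][N-:9]C.C[CH:8]=[CH2:2]>>CC(C)(C)[C:6]1=[N:1][N:9](C)[CH2:2][C@H:8]1C` joins two molecules. One of them, `CC(C)(C)[C:6]#[N+:1][N-:9]C`, carries a tert-butyl group on C6 and a methyl group on N9, with N1 between them. The alkene `C[CH:8]=[CH2:2]` carries a methyl group on C8, and C2 is a bare methylene end. Two bonds form, C6-C8 and N9-C2, so a ring of five atoms closes with N1 in it. The nitro member replaces the methyl group on C8 by a nitro group, as in the alkene `O=[N+]([O-])[CH:8]=[CH2:2]`, and the other molecule stays the same. The varied group thus sits directly on an atom that takes up a new bond.

From the structures one would expect the methyl group to raise both frontier orbitals of the alkene slightly. The forecaster reasoned that the nitro group would pull the empty orbital of the alkene far down. The forecaster pictured the other molecule as electron-rich, and it reasoned that its reactivity would depend mainly on how low that empty orbital lay. The forecaster expected a lower barrier for the nitro member; it guessed the size of that gap from what a strong acceptor typically does.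

Here the level is ωB97M-V/def2-TZVP//B3LYP-D3(BJ)/def2-SVP in the gas phase, energies are told in electronic energy and a barrier is measured from the separated molecules, save where something else is named. The blind forecast that the nitro member would have the lower barrier holds: the barrier in electronic energy above the separated molecules at ωB97M-V/def2-TZVP//B3LYP-D3(BJ)/def2-SVP in the gas phase for the nitro member, -3.6 kcal/mol, is lower than that for the methyl member, 7.5 kcal/mol. As for the size of the gap, the blind forecast of 6.0 kcal/mol for the gap by which the nitro member would lie below the other, both barriers taken in electronic energy above the separated molecules at ωB97M-V/def2-TZVP//B3LYP-D3(BJ)/def2-SVP in the gas phase, came out 5.1 kcal/mol too small. Between the two members, the barrier in electronic energy above the separated molecules at ωB97M-V/def2-TZVP//B3LYP-D3(BJ)/def2-SVP in the gas phase of the nitro member lies 11.1 kcal/mol below that of the methyl member. For comparison, the barrier in electronic energy above the separated molecules at B3LYP-D3(BJ)/def2-SVP in the gas phase for the methyl member, 3.8 kcal/mol, is higher than that for the nitro member, -8.7 kcal/mol.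

The two transition states come next. Charges are IAO charges and bond orders are Wiberg bond orders in the IAO basis, at B3LYP-D3(BJ)/def2-SVP. The transition state is early in both members. The bond to ask about at the varied atom is C6-C8. C6-C8 at the transition state of the methyl member, 2.38 Å, is shorter than that bond at the transition state of the nitro member, 2.51 Å. At the methylene end of the alkene, the bond to look at is N9-C2. N9-C2 at the transition state of the methyl member, 2.34 Å, is longer than that bond at the transition state of the nitro member, 2.17 Å. How evenly do the two bonds change in the methyl member? At the transition state of the methyl member, C6-C8 and N9-C2 are about equally far along. At the end of the step, the reaction energy in electronic energy between the separate, relaxed molecules of the two sides at ωB97M-V/def2-TZVP//B3LYP-D3(BJ)/def2-SVP in the gas phase for the methyl member, -69.0 kcal/mol, is higher than that for the nitro member, -70.9 kcal/mol.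

Back at the transition state, the charges on the reacting atoms come into view. C6 bears the tert-butyl group, and the charge on C6 at the transition state of the methyl member, 0.00 e, is more negative than that at the transition state of the nitro member, 0.06 e. The two members are about the same in the charge on N9 and the charge on C8, all at the transition state. At the methylene end, the charge on C2 at the transition state of the methyl member, -0.29 e, is more negative than that at the transition state of the nitro member, -0.23 e. Does the charge on C2 go along with the barrier in this pair? In this pair the lower barrier in electronic energy above the separated molecules at ωB97M-V/def2-TZVP//B3LYP-D3(BJ)/def2-SVP in the gas phase goes with the less negative charge on C2 at the transition state.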